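In `[H]/N=[C:2](/C)[C:8](O)(N=C)/[C-:1]=[O+:5]/[H]>>[H]/N=[C:2](C)\[C:1]([OH:5])=[C:8](\O)N=C`, the bond C1-C2 has to be made and the bond C8-C2 has to be broken. Sorted by what happens to the bonds, this step stands with steps that start from one molecule, from a public data set, recomputed at one level, in which likewise a carbon-carbon bond forms, a carbon-carbon bond breaks, a carbon-carbon single bond becomes a double bond and a carbon-oxygen double bond becomes a single bond. In the steps of one class the same bonds change and the same ones share an atom; the members have at most 10 non-hydrogen atoms.

What sits at the reacting atoms of the reactant, a single open-chain molecule? C8 is a saturated carbon with four neighbours: C1, C2, a hydroxyl group and a nitrogen that is double-bonded to a methylene end. C2 is an imine carbon; it bears a methyl group, and its doubly bonded nitrogen bears a hydrogen. C1 has two neighbours, C8 and O5, and carries the formal negative charge. O5 bears a hydrogen and carries the formal positive charge.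

Which other bonds change? C1-O5 drops to a single bond, and C8-C1 rises to a double bond.

What is new in the product? A carbon-carbon double bond joins C1 and C8, and each of these two atoms bears a hydroxyl group. C1 now bears C2, and C8 bears the nitrogen with the methylene end. The drawn product has no formal charges.

How do the reacting atoms stand at the saddle point? C1, C2 and C8 form a three-membered ring there, and O5 lies outside it.

In this class one molecule passes through the saddle point; level, geometries and harmonic frequencies: B3LYP-D3(BJ)/def2-SVP, gas phase; both barriers count from the minimum at the reactant end of the path. Vibrations keep half a quantum each even at absolute zero: the zero-point energy; its change on the way to the saddle point goes into the barrier. This step has an electronic barrier of 12.1 kcal/mol; with zero-point energy it stands at 11.3 kcal/mol: a correction of -0.8 kcal/mol. 46 steps counted for the class: a median correction of -1.1 kcal/mol, four in five between -1.9 kcal/mol and -0.7 kcal/mol; this step's correction lies inside that range. With only the electronic barrier of a further step in hand: take off 1.1 kcal/mol, keep 0.8 kcal/mol as margin; at least four of five counted steps lay inside. Here: 12.1 kcal/mol less 1.1 kcal/mol leaves 11.0 kcal/mol, against 11.3 kcal/mol computed: 0.3 kcal/mol apart, inside the margin.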